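A: The forecaster could see the structures, the bonds that change, the level and the medium; it could see no number of the calculation. The step as drawn is `C[Si:5](C)(C)[CH2:4][C:7](c1ccncc1)=[O:9]>>C[Si:5](C)(C)[O:9][C:7](c1ccncc1)=[CH2:4]`.

B: What can be read off that drawing?

A: Si5 carries three methyl groups and is bonded to the methylene carbon C4. C4 is bonded to C7, and C7 bears the carbonyl oxygen O9 and a pyridine ring. Si5-O9 forms and Si5-C4 breaks, while C7-O9 drops to a single bond and C4-C7 rises to a double bond.

B: And the name of the step?

A: As drawn, from left to right, this step is a 1,3-shift of a silyl group from carbon to oxygen.

B: What did the forecaster make of the climb from those structures?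

A: The forecaster pictured silicon bonded to C4 and O9 at once in a cyclic arrangement. It assumed that silicon would become pentacoordinate there, roughly trigonal bipyramidal. It argued that this cyclic arrangement would be the main contributor to the barrier.

B: And the groups around the reacting atoms?

A: The forecaster reasoned that the three methyl groups would raise the barrier a little. It argued that a silicon with electronegative substituents would accept the oxygen more readily. The forecaster thought that the pyridine ring would lower the barrier relative to an alkyl ketone. It reasoned that the carbonyl carbon should be somewhat more electrophilic.

B: What of the saddle point itself?

A: The forecaster expected Si5-C4 to be stretched appreciably and still unbroken. It reasoned that oxygen would coordinate silicon readily, which would leave Si5-O9 largely formed.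

B: And the balance between those two bonds?

A: The forecaster judged that the silicon-oxygen interaction would be well developed. It reasoned that the carbon-silicon bond would be substantially elongated. The forecaster concluded that the transition state would be central.

B: Now the calculation. What sort of path does it find?

A: The path runs in one stage, and the saddle point has a single imaginary frequency of 426i cm-1.

B: Start with the bond that breaks. How long is it?

A: The optimised structures have an Si5-C4 distance of 1.92 Å at the reactant end of the path and an Si5-C4 distance of 2.30 Å at the transition state. The forecast of 2.30 Å for Si5-C4 was exactly right, which counts as a hit.

B: And the bond that forms?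

A: The computed saddle point has an Si5-O9 distance of 2.00 Å. The forecast of 2.00 Å for Si5-O9 was exactly right, which counts as a hit. On the product side stands an Si5-O9 distance of 1.70 Å at the product end of the path.

B: How high is the climb, and where does the step end?

A: Unless something else is named, an energy here is a free energy (low modes after Grimme, 1 atm) at B3LYP-D3(BJ)/def2-TZVP on geometries from B3LYP-D3(BJ)/def2-SVP in the gas phase, and a barrier is counted from the minimum at the reactant end of the path. For this step the calculation has a reaction energy in free energy (low modes after Grimme, 1 atm) between the minima at the two ends of the path at B3LYP-D3(BJ)/def2-TZVP//B3LYP-D3(BJ)/def2-SVP in the gas phase that comes to -11.0 kcal/mol.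

B: Does a continuum medium shift the climb?

A: Going from the gas phase to a conductor-like polarizable continuum model of acetonitrile at B3LYP-D3(BJ)/def2-SVP, in electronic energy, raises the barrier, counted from the reactant at its lowest located minimum, by 1.7 kcal/mol. Going from the gas phase to a conductor-like polarizable continuum model of toluene at B3LYP-D3(BJ)/def2-SVP, in electronic energy, moves the barrier, counted from the reactant at its lowest located minimum, by 0.9 kcal/mol, which counts as about the same.

B: And the height itself, across the functionals?

A: The barrier in free energy (low modes after Grimme, 1 atm) above the minimum at the reactant end of the path in the gas phase, always with the saddle point and the minima on both sides as optimised at B3LYP-D3(BJ)/def2-SVP, comes to 33.6 kcal/mol at B3LYP-D3(BJ)/def2-SVP, 33.6 kcal/mol at M06-2X/6-311+G(d,p), 30.5 kcal/mol at M06-2X/def2-TZVP, 32.7 kcal/mol at PBE0-D3(BJ)/def2-SVP and 32.0 kcal/mol at B3LYP-D3(BJ)/def2-TZVP. The blind forecast of 26.0 kcal/mol for the barrier in free energy (low modes after Grimme, 1 atm) above the minimum at the reactant end of the path at B3LYP-D3(BJ)/def2-TZVP//B3LYP-D3(BJ)/def2-SVP in the gas phase was 6.0 kcal/mol too low.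

B: Now the look of the transition state.

A: Charges are IAO charges and bond orders are Wiberg bond orders in the IAO basis, at B3LYP-D3(BJ)/def2-SVP. The saddle point carries an Si5-O9 bond order of 0.39 at the transition state and an Si5-C4 bond order of 0.36. Beside them stand a C4-C7 bond order of 1.37 and a C7-O9 bond order of 1.35.

B: And as a share of the whole change?

A: Si5-O9 has covered 52% of the way to its product bond order, and Si5-C4 has covered 56% of the way to its product bond order. The two forming and breaking bonds have made 54% of their change in bond order on average. The blind forecast that the transition state would be central holds: the saddle point is central.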